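`O=C[C:2]1=[CH:8][C@H:3](c2ccccc2)[N:9]=[N:1][CH2:7]1>>O=C[C:2](/[CH:8]=[CH:3]\c1ccccc1)=[CH2:7].[N:9]#[N:1]`

`FC(F)[C:2]1=[CH:8][C@@H:3](c2ccccc2)[N:9]=[N:1][CH2:7]1>>FC(F)[C:2](/[CH:8]=[CH:3]\c1ccccc1)=[CH2:7].[N:9]#[N:1]`

The pair shown is made of two reactions of a single class: each time, from left to right as drawn, a retro-Diels-Alder loss of dinitrogen from a 3,6-dihydropyridazine to a diene.

One group is swapped: the formyl member has a formyl group on C2, and the difluoromethyl member has a difluoromethyl group on C2. Left-hand side, each member: one molecule, a six-membered ring holding two neighbouring nitrogens and bearing a phenyl group. Going round the ring by labels: C2, C8, C3, N9, N1, C7, then back to C2. C8-C2 and N1-N9 are the ring's double bonds, C3 carries the phenyl group, and C7 is a methylene carbon. Right-hand side, each member: two molecules, an open-chain diene and dinitrogen. The diene runs C7, C2, C8, C3 and ends in the phenyl group; the dinitrogen is N1 and N9.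

The bond changes are the same in both members. C3-N9 and C7-N1 break, and no pair of atoms that is unbonded on the left is bonded on the right. C3-C8 rises to a double bond, and so does C2-C7. N1-N9 is double on the left and triple on the right. C8-C2 drops to a single bond.

Now the swapped group. On the left it sits on C2, which holds neither breaking bond but is bonded to C7, an atom that loses N1; C8 stands between C2 and C3. C2 itself has two bonds that change order. On the right the group is on the same carbon, which is now the diene carbon bearing the methylene end C7.

Neither the kind of energy nor the medium changes: each number is an electronic reaction energy in the gas phase; one definition serves both members: right-hand side less left-hand side, taken between the separate, relaxed molecules of the two sides; the four numbers rest on the structures optimised at B3LYP-D3(BJ)/def2-SVP; which member has the lower, that is the more negative, reaction energy is said only for differences above 1.0 kcal/mol.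

The formyl member's reaction energy at M06-2X/def2-TZVP amounts to -37.2 kcal/mol, the difluoromethyl member's to -36.0 kcal/mol; the formyl member's reaction energy is the lower of the two, by 1.2 kcal/mol.

The formyl member has a reaction energy of -35.9 kcal/mol at ωB97M-V/def2-TZVP, the difluoromethyl member one of -34.9 kcal/mol; neither is named as the lower, since 1.0 kcal/mol is too close to call.

The difluoromethyl member's reaction energy less the formyl member's equals the energy of an exchange on paper, in which the difluoromethyl member's reaction runs forwards and the formyl member's backwards.

From M06-2X/def2-TZVP to ωB97M-V/def2-TZVP, +1.3 kcal/mol is the shift of the formyl member's reaction energy and +1.1 kcal/mol that of the difluoromethyl member's; the difference between the two changes by 0.2 kcal/mol, from +1.2 kcal/mol to +1.0 kcal/mol.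

From 253 reactions of this class 315 pairs were formed and counted: 0.3 kcal/mol is the median size of a difference's change, 1.2 kcal/mol that of a reaction energy's shift; in eight pairs out of ten the change is 0.6 kcal/mol or less; ranking is possible at M06-2X/def2-TZVP for 227 pairs: at ωB97M-V/def2-TZVP the ranking comes out the same in 211, opposite in none, too close to call in 16; this pair is one of the pairs counted for the class.

For one more pair from the class, the difference at ωB97M-V/def2-TZVP can be put equal to the one at M06-2X/def2-TZVP, a rule that is off by 0.6 kcal/mol or less eight times out of ten; in 211 of the 227 ranked pairs the lower member stays the same; one reaction energy alone shifts by 1.2 kcal/mol in the median, at least double the 0.3 kcal/mol of a difference; what is measured is the change of level, not the error of either level.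

The rule, applied to this pair, misses by 0.2 kcal/mol, within the 0.6 kcal/mol allowed; the formyl member lies lower at M06-2X/def2-TZVP, while at ωB97M-V/def2-TZVP no lower member can be named.

How often such an estimate holds was counted on some computed cases of the class; for further cases it may hold less often.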